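Notes on one step: `Cc1cc2c(c[c:9]1[Cl:3])nc(N(N)CCC#N)o2.c1[c:8](cccc1)[O-:6]>>c12oc(N(N)CCC#N)nc2c[c:9]([O:6][c:8]2ccccc2)c(c1)C.[Cl-:3]`. C9 lies in the six-membered ring of the fused ring system and bears Cl3. One ring neighbour of C9 carries the methyl group, and the other carries only hydrogen. The nitrogen chain with the cyano group stands on the five-membered ring, between its oxygen and its nitrogen. In the phenoxide, O6 carries the formal negative charge and is bonded to C8 of an otherwise unsubstituted phenyl ring. Between the two sides of the arrow, C9-O6 forms and C9-Cl3 breaks.

The change drawn is an attack by an anionic nucleophile on an aromatic carbon that bears a halogen.

How high is the barrier of this step? And what happens to that number when the kind of energy changes, or when the count begins somewhere else?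

For my later self: counting starts at the separated molecules, with gas-phase electronic energy, where nothing else is named. A neural network potential named OrbMol v2 produced geometries and energies.

On that footing this step has a barrier of 10.1 kcal/mol above the separate molecules, in electronic energy. The barrier comes from a single starting conformer.

Next kind of energy: free energy. Its low modes are treated after Grimme: each vibration gets an entropy between that of a harmonic oscillator and that of a free rotor, closer to the rotor the softer the vibration, while zero-point energy and enthalpy stay harmonic. The barrier counted from the separated molecules rises by 13.8 kcal/mol as free energy (low modes after Grimme, 1 atm and 298 K) takes the place of electronic energy. That leaves the step with a barrier of 23.9 kcal/mol above the isolated molecules, in free energy.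

So far every barrier rests on the two molecules kept apart. Two partners offer a second zero: substrate and phenoxide lying together as one bound pair, a minimum of its own. What does the same saddle point read from there? Taken so, this step has a barrier of 37.9 kcal/mol above the complex of the two partners, in electronic energy. Put as a gap between the zeros, counting from the two partners' complex instead of the separate molecules puts 27.8 kcal/mol on the electronic barrier. The same zero also carries a barrier of 37.7 kcal/mol above the two partners' complex, in free energy.

In the products, O6 bridges C9 and C8, and Cl3 is a chloride anion. This step has a reaction energy of -10.9 kcal/mol from the first minimum to the last, with the products still together as one complex (a count from the complex of the reactants, not from the separate molecules), in electronic energy. The potential imitates ωB97M-V/def2-TZVPD. The energy of the saddle point was lowered by three tenths of a kcal/mol, a shift fitted to DFT on related steps.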